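`CC(C)(C)c1cccc(=[S:6])[nH:4]1.[OH2:5]`

How high is the barrier for passing hydrogen from N4 to S6 through a relay? I begin with the drawing: `CC(C)(C)c1cccc(=[S:6])[nH:4]1.[OH2:5]>>CC(C)(C)c1cccc([SH:6])[n:4]1.[OH2:5]`. As drawn, from left to right, this step is a tautomerisation by a 1,3-proton shift over one relay molecule. Partner A is `CC(C)(C)c1cccc(=[S:6])[nH:4]1`, which bears N4, S6 and H4, and partner B is `[OH2:5]`, which bears O5 and H5.

I read the structures. Partner A has a ring of six atoms. N4 sits in that ring and carries H4. One ring carbon next to N4 bears a tert-butyl group. The other ring carbon next to N4 bears S6. Partner B brings O5 with H5 on it.

Now I list the changes. Two bonds form: H4-O5 and S6-H5. Two bonds break: H4-N4 and O5-H5. H4 moves from N4 to O5, and H5 moves from O5 to S6. How stretched are these bonds at the saddle point? Do the two hydrogens travel as separate events?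

I start with the two bonds that must break: the calculation has H4-N4 at 1.03 Å at the reactant end of the path and O5-H5 at 0.98 Å. The optimised saddle point has H4-O5 at 1.09 Å and S6-H5 at 1.65 Å and H4-N4 at 1.49 Å and O5-H5 at 1.22 Å at the transition state. The two new bonds end with H4-O5 at 0.99 Å at the product end of the path and S6-H5 at 1.36 Å. I turn to the motion along the path. Along the path H4-O5 and H4-N4 change together, and along the path S6-H5 and O5-H5 change together.

I need a scale for each bond. Charges are IAO charges and bond orders are Wiberg bond orders in the IAO basis, at B3LYP-D3(BJ)/ma-def2-SVP (with p functions on hydrogen). Around H4, H4-N4 has covered 74% of the way to its product bond order at the transition state, and H4-O5 has covered 73% of the way to its product bond order. Around H5, S6-H5 has covered 49% of the way to its product bond order, and O5-H5 has covered 48% of the way to its product bond order. Where does that put the saddle point between the two ends? On average the four forming and breaking bonds stand at 61% of their change in bond order. The transition state is late. The path has a single stage, and I note a synchronicity of 0.86 at the transition state.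

Does electron density cross between the partners? At the saddle point I find a net charge of -0.02 e on partner A at the transition state and a net charge of 0.02 e on partner B at the transition state. What about S6, the atom that receives H5? I set a charge of -0.46 e on S6 at the reactant end of the path beside a charge of -0.34 e on S6 at the transition state.

Now I can answer my question. What follows is free energy (low modes after Grimme, 1 M) at ωB97M-V/def2-TZVP on geometries from B3LYP-D3(BJ)/ma-def2-SVP (with p functions on hydrogen) in a conductor-like polarizable continuum model of water wherever nothing else is named, with each barrier counted from the separated molecules; the geometries were optimised in that medium too. The step has a barrier above the separated molecules, in free energy (low modes after Grimme, 1 M) at ωB97M-V/def2-TZVP//B3LYP-D3(BJ)/ma-def2-SVP (with p functions on hydrogen) in a conductor-like polarizable continuum model of water that comes to 19.0 kcal/mol.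

What does it cost to bend each partner into shape? The 48.6 kcal/mol of electronic energy to distort partner A, the 23.0 kcal/mol of electronic energy to distort partner B and the electronic interaction energy of -58.9 kcal/mol between them add up to the barrier of 12.7 kcal/mol in electronic energy above the separated molecules at B3LYP-D3(BJ)/ma-def2-SVP (with p functions on hydrogen) in a conductor-like polarizable continuum model of water. Which partner costs more? The electronic distortion energy of partner B at B3LYP-D3(BJ)/ma-def2-SVP (with p functions on hydrogen) in a conductor-like polarizable continuum model of water, 23.0 kcal/mol, is smaller than that of partner A, 48.6 kcal/mol.

Where does the step end? I land at a 4.2 kcal/mol reaction energy between the separate, relaxed molecules of the two sides, in free energy (low modes after Grimme, 1 M) at ωB97M-V/def2-TZVP//B3LYP-D3(BJ)/ma-def2-SVP (with p functions on hydrogen) in a conductor-like polarizable continuum model of water.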